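Drawn as `O=[CH:4][N+:6]#[C:2][NH:8][O-:3]>>O=[CH:4][O:3][NH:8][C:2]#[N:6]`, the step has a formyl group on a positively charged nitrogen at one end of the chain and a negatively charged oxygen at the other. The steps of one class all share one pattern of changing bonds between the same elements; in this step a carbon-oxygen bond forms and a carbon-nitrogen bond breaks; the members are steps that start from one molecule, taken from a public data set and computed anew. The sorting looks at the changing bonds and at which of them share an atom, at nothing beyond in the molecule; the members hold up to 10 non-hydrogen atoms.

Now the reactant, atom by atom. C4 is the formyl carbon: it carries a doubly bonded oxygen and one hydrogen, and its third bond goes to N6. N6 bears the formal positive charge and is triply bonded to C2. C2 has a single bond to N8, and N8 carries one hydrogen and O3. O3 is the terminal oxygen with the formal negative charge. The molecule is an open chain with no ring anywhere, and its two formal charges cancel. Three atoms, N6, C2 and N8, stand between the reacting ends C4 and O3. C4-O3 forms, a new bond from the formyl carbon to the oxygen that bore the negative charge. C4-N6 breaks, and N6 ends up as the terminal atom. The product is neutral: the formyl group now sits on O3, and N6 belongs to a cyano group on N8.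

Electronic energies in the gas phase, barriers from the minimum at the reactant end of the path; both levels on geometries from B3LYP-D3(BJ)/def2-SVP. From B3LYP-D3(BJ)/def2-SVP to ωB97M-V/def2-TZVP this step's barrier goes from 30.8 kcal/mol to 27.4 kcal/mol: by -3.4 kcal/mol. In its class, 145 steps computed alike, the same change comes to +0.6 kcal/mol in the median and to between -2.4 kcal/mol and +2.8 kcal/mol in eight of ten: this step lies under the lower end of that span. The class moves by +0.6 kcal/mol in the median, by less than its allowance; on a single step the median may help or not; the barrier at ωB97M-V/def2-TZVP of a next step computed alike is estimated by its barrier at B3LYP-D3(BJ)/def2-SVP with the class's median added, give or take 3.0 kcal/mol: of the steps counted, eight of ten or more bear that out. If nothing is added, this step's barrier at B3LYP-D3(BJ)/def2-SVP is 3.4 kcal/mol off the one at ωB97M-V/def2-TZVP; once the median is added the distance is 4.0 kcal/mol (the sum: 31.4 kcal/mol): outside the allowance; for this one step adding the median widens the miss. This step is itself among the 145 steps counted.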